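Which bonds are new on the product side of the step `C[C:4]#[N+:5][N-:9]/[C:3](C)=[N:6]/Cc1ccccc1>>C[c:4]1[n:5][n:9][c:3](C)[n:6]1Cc1ccccc1`, which are gone, and what is each of the two molecules?

As drawn, from left to right, this step is a ring closure of an N-imidoyl nitrile imine to a 4H-1,2,4-triazole.

The reactant holds an open chain of five atoms, running from C4 through N5, N9 and C3 to N6. A methyl group sits on C4, the carbon end of the nitrile imine unit, and a second methyl group sits on C3, the imidoyl carbon. A benzyl group sits on N6, the imine nitrogen at the other end of the chain. Formal charges stand inside the nitrile imine unit: N5 is positive and N9 is negative. The reactant has a triple bond in C4-N5, a double bond in C3-N6 and a single bond in N9-C3.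

The product is a neutral triazole. The two ends of the chain are joined, so a five-membered ring closes. The new bond is C4-N6. No bond between two labelled atoms is gone outright. In the Kekulé drawing of the ring, C3-N6 drops to a single bond, N9-C3 rises to a double bond, and C4-N5 is a double bond where the reactant has a triple one. The formal charges on N5 and N9 are gone on the product side.

The level is B3LYP-D3(BJ)/def2-SVP in the gas phase, for geometries and harmonic frequencies too; the class is one in which one molecule becomes another; the two reaction energies told here are taken between the reactant and the product, each at its lowest located minimum, as the product side's energy less the reactant side's. For this step the calculation gives a reaction energy of -57.5 kcal/mol in electronic energy and of -54.5 kcal/mol with zero-point energy: its correction is +3.0 kcal/mol. With the count of molecules unchanged no vibration is won from free motion or lost to it; each vibration holds zero-point energy even at absolute zero, and the correction comes from how stiff the vibrations are on either side. Across all classes, over 14,077 computed steps in which one molecule becomes another (none larger than 26 non-hydrogen atoms), the median of the corrections is 0.0 kcal/mol and four in five fall between -0.9 kcal/mol and +1.8 kcal/mol; for a step whose class is not counted, that gives: the electronic reaction energy as it stands, margin 1.8 kcal/mol. Counting this class alone, 33 steps give a median correction of +2.3 kcal/mol, four in five between +2.1 kcal/mol and +2.9 kcal/mol; this step lies over that range. For a further step of the class: add 2.3 kcal/mol to its electronic reaction energy to obtain the one with zero-point energy; margin 0.6 kcal/mol, as far as that range reaches from the median; the two margins come from how far the corrections scatter; the error of the level itself is in neither. This step by the coarser rule: -57.5 kcal/mol unchanged, against -54.5 kcal/mol from the calculation, a gap of 3.0 kcal/mol, outside that rule's margin of 1.8 kcal/mol. The class's rule, worked likewise: -57.5 kcal/mol plus 2.3 kcal/mol gives -55.2 kcal/mol, 0.7 kcal/mol from the computed -54.5 kcal/mol, outside the class's margin of 0.6 kcal/mol; on this step the class's rule is the closer of the two. This step's electronic reaction energy is better taken from ωB97M-V/def2-TZVP, which on the same geometries gives -64.5 kcal/mol.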